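The bonds to be made and broken are read from the drawn reaction `[Cl:4][C:2][Cl:8].O=[N+]([O-])c1ccc([C:5]#[C:7]c2ccccc2)cc1>>O=[N+]([O-])c1ccc([C:5]2=[C:7](c3ccccc3)[C@@:2]2([Cl:4])[Cl:8])cc1`. As drawn, from left to right, this step is an addition of a singlet carbene to an alkyne (a cyclopropene forms). Two bonds have to be made, C2-C5 and C2-C7, and both start from the same atom, C2. No bond has to be broken outright: every atom of the left side stands on the right side, within one molecule. The first reactant, `[Cl:4][C:2][Cl:8]`, is dichlorocarbene, in which C2 is bonded to Cl4 and Cl8 and to nothing else. The second reactant, `O=[N+]([O-])c1ccc([C:5]#[C:7]c2ccccc2)cc1`, is an unsymmetrical diarylalkyne, with C5 and C7 joined by a triple bond. C5 bears a benzene ring that has a nitro group in the para position; C7 bears an unsubstituted phenyl ring. The nitro group is drawn with formal charges, plus on nitrogen and minus on one of its two oxygens. The product, `O=[N+]([O-])c1ccc([C:5]2=[C:7](c3ccccc3)[C:2]2([Cl:4])[Cl:8])cc1`, contains a three-membered ring. Its ring atoms are C2, C5 and C7. C5-C7 is drawn there as a double bond, where the alkyne has a triple bond. C2 has four neighbours in the product: Cl4, Cl8, C5 and C7. C5 and C7 have three neighbours each, namely the two other ring atoms and one carbon of an aryl ring. None of the three ring atoms carries a hydrogen. Both levels are run on one set of geometries, from B3LYP-D3(BJ)/def2-SVP; a reaction energy is the difference between the separate, relaxed molecules of the two sides; the energies are electronic, in the gas phase. The reaction energy of this step is -71.4 kcal/mol at M06-2X/def2-TZVP, -69.8 kcal/mol at ωB97M-V/def2-TZVP; the shift is +1.6 kcal/mol. In this class, with 239 steps counted, the shift has a median of +2.7 kcal/mol, eight of ten from +1.9 kcal/mol to +3.4 kcal/mol; this step is among those counted and lies under that span. With a further step of this class in hand, the reaction energy at ωB97M-V/def2-TZVP is estimated as the one at M06-2X/def2-TZVP plus 2.7 kcal/mol, allowing 0.8 kcal/mol (how far the span above reaches from its median); such a margin covers the move from one level to the other and says nothing of the error left at the second. Worked on this step, -71.4 kcal/mol plus 2.7 kcal/mol makes -68.7 kcal/mol; at ωB97M-V/def2-TZVP the calculation gives -69.8 kcal/mol; 1.1 kcal/mol apart, outside the margin.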